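`C[Si](C)(C)[C@:8]12[CH:2]=[CH:3][C@H:7]([O:9][C:5]1=O)[C:6](C(F)F)=[CH:11]2>>C[Si](C)(C)[c:8]1[cH:2][cH:3][cH:7][c:6](C(F)F)[cH:11]1.O=[C:5]=[O:9]`

`C[Si](C)(C)[C@:8]12[CH:2]=[CH:3][C@H:7]([O:9][C:5]1=O)[C:6](Br)=[CH:11]2>>C[Si](C)(C)[c:8]1[cH:2][cH:3][cH:7][c:6](Br)[cH:11]1.O=[C:5]=[O:9]`

Taken from left to right as drawn, the one reaction is a retro-Diels-Alder loss of carbon dioxide from the bicyclic adduct of a 2-pyrone and an alkyne and so is the other.

Both reactions start from one bicyclic skeleton on the left-hand side: the bridgehead carbons C8 and C7 are joined by three bridges of two atoms each, namely the C2-C3 double bond, the C11-C6 double bond and the lactone unit C5-O9. C8 carries a trimethylsilyl group, and C5 carries a carbonyl oxygen. On the right-hand side of each reaction stand two molecules: carbon dioxide, made of C5, O9 and the carbonyl oxygen, and a benzene ring of C8, C2, C3, C7, C6 and C11. Two bonds of the left-hand side are gone on the right: C8-C5 breaks and C7-O9 breaks. The right-hand side has no bond between atoms that are unbonded on the left. Its new double-bond character lies between atoms already joined: O9-C5 rises to a double bond, and C8-C2, C8-C11, C3-C7 and C7-C6, single bonds in the bicycle, gain double-bond character as bonds of the benzene ring. C2-C3 and C11-C6, the two double bonds of the bicycle, become bonds of that same ring. The one group that differs stands on C6: the difluoromethyl member has a difluoromethyl group there, the bromo member a bromine atom. On the left-hand side C6 belongs to the C11-C6 double bond and stands next to C7, the carbon of the breaking C7-O9 bond; C11 separates it from C8, the carbon of the breaking C8-C5 bond. On the right-hand side the group stands on the benzene ring at C6, with C11 between it and the carbon bearing the trimethylsilyl group.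

In the solvent model no structure is relaxed again: reactants and products stand as optimised in the gas phase; either member's reaction energy is a difference between the separate, relaxed molecules of the two sides: right-hand side less left-hand side; the four reaction energies are electronic energies, computed at B3LYP-D3(BJ)/def2-SVP; which member has the lower, that is the more negative, reaction energy is said only for differences above 1.0 kcal/mol. Taken in the gas phase, the reaction energy is -46.8 kcal/mol in the difluoromethyl member's case and -47.9 kcal/mol in the bromo member's; the difference comes to 1.1 kcal/mol, and the lower value belongs to the bromo member. In a conductor-like polarizable continuum model of acetonitrile the difluoromethyl member shows a reaction energy of -44.4 kcal/mol, the bromo member one of -45.9 kcal/mol; the bromo member's reaction energy is the lower of the two, by 1.5 kcal/mol. The difference, the bromo member's reaction energy less the difluoromethyl member's, is itself a reaction energy: that of a formal exchange, the bromo member's reaction run forwards and the difluoromethyl member's run backwards. Putting the conductor-like model of acetonitrile in place of the gas phase shifts the difluoromethyl member's reaction energy by +2.4 kcal/mol and the bromo member's by +2.0 kcal/mol: the difference goes from -1.1 kcal/mol to -1.5 kcal/mol, a change of 0.4 kcal/mol. From 245 reactions of this class 326 pairs were formed and counted: by size, reaction energies shift by 3.1 kcal/mol in the median and differences change by 0.3 kcal/mol; eight in ten differences change by no more than 0.5 kcal/mol; of 247 pairs with a lower member in the gas phase, that member is still the lower in the conductor-like model of acetonitrile in 234, the other one in none, and the call is too close in 13; that count includes this pair. For one more pair from the class, take the difference as it stands in the gas phase and use that value in the conductor-like model of acetonitrile: eight pairs out of ten stay within 0.5 kcal/mol; the lower member stays the lower in 234 of 247 pairs that can be ranked; one reaction energy alone shifts by 3.1 kcal/mol in the median, at least double the 0.3 kcal/mol of a difference; what is measured is the change of medium, not the error of the continuum model. This pair's own difference changes by 0.4 kcal/mol between the two settings, within the rule's 0.5 kcal/mol; the bromo member stays the lower member, in the gas phase and in the conductor-like model of acetonitrile.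

How often such an estimate holds was counted on some computed cases of the class; for further cases it may hold less often.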